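Notes on this one, for later. What the forecaster could see: the drawn structures, the bonds that change, the level and the medium. What it could not see: any number from the calculation.

The step as drawn: `CC(C)/[CH:3]=[S+:1]/[O-:2].c1cncc(C[C:7]#[CH:9])c1>>CC(C)[C@@H:3]1[S:1][O:2][C:7](Cc2cccnc2)=[CH:9]1`.

The step drawn here, read from left to right, is a 1,3-dipolar cycloaddition of a sulfine (a thiocarbonyl oxide) to an alkyne.

Partner A is `CC(C)/[CH:3]=[S+:1]/[O-:2]`, which bears S1, O2 and C3, and partner B is `[CH:9]#[C:7]Cc1cccnc1`, which bears C7 and C9.

Reading the drawing: C3 carries the isopropyl group and a hydrogen, and it is doubly bonded to S1. S1 carries the formal positive charge and O2 the formal negative one. In the alkyne, C9 is the terminal carbon and C7 the internal one, and C7 bears the methylene group linked to the pyridine ring. Two bonds form, C3-C9 and O2-C7. C3-S1 drops to a single bond, and the triple bond between C7 and C9 becomes the double bond of the product. The product ring has five atoms: C3, S1, O2, C7 and C9.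

Now the forecaster's line of thought. The forecaster reasoned that C3 would be the softer end of the dipole and would pair with the terminal carbon C9. The harder oxygen O2 would then reach the substituted carbon C7. The forecaster argued that the pyridylmethyl group on C7 would hold back bonding at that carbon. It expected the carbon-carbon distance at the saddle point to be clearly the shorter of the two forming distances. The forecaster reasoned that both distances would lie between contact and final bond length, and it concluded that the transition state would sit centrally on the path. For the height, the forecaster judged the alkyne to be unactivated and the sulfine to be a moderately stabilized dipole. It expected the loss of translational and rotational freedom to add an entropic penalty on top of the electronic barrier.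

Now the saddle point itself. The calculation locates it with a single imaginary frequency of 409i cm-1, and along the path the bonds change in one stage.

The carbon end of the forming ring comes out with a C3-C9 distance of 2.15 Å at the transition state. The forecast of 2.15 Å for C3-C9 came out exactly right, which counts as a hit.

At the oxygen end, the optimised structure has an O2-C7 distance of 2.28 Å. The forecast of 2.35 Å for O2-C7 came out 0.07 Å too long, which counts as a hit.

Next along the path come a C3-C9 distance of 1.51 Å at the product end of the path and an O2-C7 distance of 1.36 Å.

How far have the bonds come at the saddle point? The bond orders are of Wiberg's kind, in the IAO basis and the charges are IAO charges, at B3LYP-D3(BJ)/def2-SVP. The two new bonds stand at C3-C9 with a bond order of 0.37 at the transition state and O2-C7 with a bond order of 0.24. The bonds already present in the partners show C3-S1 with a bond order of 1.33, C9-C7 with a bond order of 2.49 and S1-O2 with a bond order of 1.16. C3-C9 has made 36% of its change in bond order, and O2-C7 has made 23% of its change in bond order. On average the two forming bonds stand at 29% of their change in bond order. The blind forecast that the transition state would be central does not hold: this is an early transition state.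

Two further readings of the same structure: the calculation assigns a synchronicity of 0.77 at the transition state, and C3-C9 makes up 63% of the stretching of the two forming bonds in the imaginary mode.

On charge, partner A has taken up 0.05 e of charge at the transition state, and partner B has given up 0.05 e of charge at the transition state. On the orbitals of the separated partners, the gap from the HOMO of partner A to the LUMO of partner B at B3LYP-D3(BJ)/def2-SVP, 5.8 eV, is larger than the gap from the HOMO of partner B to the LUMO of partner A at B3LYP-D3(BJ)/def2-SVP, 5.0 eV.

Now the energies. What follows is free energy (harmonic, 1 atm) at ωB97M-V/def2-TZVP on geometries from B3LYP-D3(BJ)/def2-SVP in the gas phase wherever nothing else is named, with each barrier counted from the separated molecules.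

Start with the split into distortion and interaction. The 12.7 kcal/mol of electronic energy to distort partner A, the 9.0 kcal/mol of electronic energy to distort partner B and the electronic interaction energy of -12.0 kcal/mol between them add up to the barrier of 9.7 kcal/mol in electronic energy above the separated molecules at B3LYP-D3(BJ)/def2-SVP in the gas phase.

Continuum solvent enters as well: going from the gas phase to the SMD (solvation model based on density) continuum model of acetonitrile at B3LYP-D3(BJ)/def2-SVP, in electronic energy, raises the barrier, counted from the separated molecules, by 2.3 kcal/mol.

For the step as a whole, the calculation has a -37.4 kcal/mol reaction energy in free energy (harmonic, 1 atm) between the separate, relaxed molecules of the two sides at ωB97M-V/def2-TZVP//B3LYP-D3(BJ)/def2-SVP in the gas phase.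

Last comes the climb in free energy across the methods. With the saddle point and the minima on both sides kept as optimised at B3LYP-D3(BJ)/def2-SVP, the barrier in free energy (harmonic, 1 atm) above the separated molecules in the gas phase comes to 22.9 kcal/mol at B3LYP-D3(BJ)/def2-SVP, 30.1 kcal/mol at B3LYP/6-31G(d), 22.5 kcal/mol at PBE0-D3(BJ)/def2-SVP, 30.3 kcal/mol at ωB97X-D/6-311+G(d,p) and 33.3 kcal/mol at ωB97M-V/def2-TZVP. The blind forecast of 30.0 kcal/mol for the barrier in free energy (harmonic, 1 atm) above the separated molecules at ωB97M-V/def2-TZVP//B3LYP-D3(BJ)/def2-SVP in the gas phase came out 3.3 kcal/mol too low.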